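`COC(=O)[C@@H]1C[C@H:9]2[N:1]=[N:2][C@:3]1(C)[N:5]=[N:7]2>>COC(=O)[C@@H]1C[CH:9]=[N:1][N:2]=[C:3]1C.[N:7]#[N:5]`

`CC(C)O[C@@H]1C[C@H:9]2[N:1]=[N:2][C@:3]1(C)[N:5]=[N:7]2>>CC(C)O[C@@H]1C[CH:9]=[N:1][N:2]=[C:3]1C.[N:7]#[N:5]`

Taken from left to right as drawn, each of the two reactions is a retro-Diels-Alder loss of dinitrogen from the bridged adduct of an azine and an alkene or allene.

The two structures differ at one position: the ring carbon that carries a methoxycarbonyl group in the methoxycarbonyl member carries an isopropoxy group in the isopropoxy member, attached through the carbonyl carbon in the one case and through oxygen in the other. On the left-hand side of each reaction stands one bridged bicyclic molecule. Its bridgeheads are C3 and C9, and three bridges join them: the double bond N1-N2, the double bond N5-N7, and a two-carbon bridge made up of a methylene and the carbon with the changed group. On the right-hand side stand two molecules, a six-membered ring and dinitrogen. The ring holds the chain C3, N2, N1, C9, and the dinitrogen consists of N5 and N7. The bonds C3-N5 and N7-C9 are gone. C3-N2 rises to a double bond, C9-N1 rises to a double bond, N5-N7 becomes a triple bond, and N1-N2 drops to a single bond. On both sides the changed group stands on the carbon bonded to C3, next to an atom whose bonds change, and one methylene carbon separates that carbon from C9.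

Lower means more negative or less positive, and a lower member is named only where the two differ by more than 1.0 kcal/mol; a reaction energy is, for both members, the difference between the separate, relaxed molecules of the two sides, left-hand side subtracted from right-hand side; in the solvent model no structure is relaxed again: reactants and products stand as optimised in the gas phase; only the medium changes; the reaction energies stay electronic and at B3LYP-D3(BJ)/def2-SVP.

The methoxycarbonyl member's reaction energy in the gas phase amounts to -33.6 kcal/mol, the isopropoxy member's to -32.5 kcal/mol: a difference of 1.1 kcal/mol, and the methoxycarbonyl member lies lower.

The methoxycarbonyl member has a reaction energy of -34.0 kcal/mol in a conductor-like polarizable continuum model of acetonitrile, the isopropoxy member one of -32.5 kcal/mol: a difference of 1.5 kcal/mol, and the methoxycarbonyl member lies lower.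

The difference, the isopropoxy member's reaction energy less the methoxycarbonyl member's, is what a formal exchange would cost or give: the isopropoxy member's reaction forwards together with the methoxycarbonyl member's backwards.

The methoxycarbonyl member's reaction energy shifts by -0.4 kcal/mol between the gas phase and the conductor-like model of acetonitrile; the isopropoxy member's shifts by 0.0 kcal/mol; that takes the difference from +1.1 kcal/mol to +1.5 kcal/mol: a change of 0.4 kcal/mol.

Within the class (416 counted pairs from 385 reactions), the median shift of a reaction energy is 2.4 kcal/mol in size, the median change of a difference 0.3 kcal/mol; eight in ten differences change by 0.7 kcal/mol or less; a lower member is named in the gas phase in 191 pairs; in the conductor-like model of acetonitrile that member stays lower in 157, gives way in none, and the call is too close in 34; this pair is one of the pairs counted for the class.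

In the case of one more pair from this class, estimate the difference in the conductor-like model of acetonitrile by the one in the gas phase; eight times out of ten the two lie within 0.7 kcal/mol; in 157 of the 191 ranked pairs the lower member stays the same; single reaction energies are shifted at least twice as much, 2.4 kcal/mol against 0.3 kcal/mol in the median; whether the continuum model is right in itself, these counts do not say.

Held against that rule, this pair's difference changes by 0.4 kcal/mol, within the rule's 0.7 kcal/mol; in the gas phase as in the conductor-like model of acetonitrile, the lower reaction energy belongs to the methoxycarbonyl member.

How often such an estimate holds was counted on some computed cases of the class; for further cases it may hold less often.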